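`CC[C:9](=[CH2:6])[CH:8]=[O:7].C1[CH:2]=[CH:4]1`

Let us start with the bonds. C6-C2 forms and O7-C4 forms, and that is all the making there is; nothing as drawn is broken outright. Where do these atoms sit? Look at `CC[C:9](=[CH2:6])[CH:8]=[O:7]`. C6 is the methylene end of a carbon-carbon double bond to C9, C9 carries the ethyl group and the aldehyde carbon C8, and C8 is doubly bonded to O7. You can read the chain O7, C8, C9, C6 as four atoms with two double bonds. The other molecule is `C1[CH:2]=[CH:4]1`, a ring of three carbons whose double bond joins C2 and C4.

What happens to the bonds in between? C6-C9 drops to a single bond, C8-O7 drops to a single bond, and C2-C4 drops to a single bond. C9-C8 rises to a double bond. The product `CC[C:9]1=[CH:8][O:7][C@@H:4]2C[C@@H:2]2[CH2:6]1` keeps the small carbon ring and shares its C2-C4 edge with a new ring that holds the oxygen. At the saddle point the reacting atoms form a ring of six atoms, and the approach is exo.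

Now you need an energy, and with it a convention. Note it once: barriers are counted from the separated molecules; unless something else is named they are given in electronic energy, in the gas phase, at B3LYP-D3(BJ)/def2-SVP. That level is also where the saddle point and the minima on both sides were optimised; every other level you meet below is a single point on those structures.

So here is what is open. How much does the barrier of this one step depend on the level that is named with it? Which way does each change of level go, and by how much? Let us take the other levels by name, one after another.

Begin with the level that has a different functional and a different basis set at once: in electronic energy in the gas phase, the change from B3LYP-D3(BJ)/def2-SVP to M06-2X/def2-TZVP//B3LYP-D3(BJ)/def2-SVP raises the barrier, counted from the separated molecules, by 7.0 kcal/mol. Next, keep the basis set of the geometry and exchange the rest: in electronic energy in the gas phase, the change from B3LYP-D3(BJ)/def2-SVP to PBE0-D3(BJ)/def2-SVP//B3LYP-D3(BJ)/def2-SVP lowers the barrier, counted from the separated molecules, by 1.1 kcal/mol. What about that same choice with the other basis set? There, in electronic energy in the gas phase, the change from B3LYP-D3(BJ)/def2-SVP to PBE0-D3(BJ)/def2-TZVP//B3LYP-D3(BJ)/def2-SVP raises the barrier, counted from the separated molecules, by 1.4 kcal/mol.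

And the barriers themselves, in the same order of levels? For this saddle point the barrier in electronic energy above the separated molecules in the gas phase, always with the saddle point and the minima on both sides as optimised at B3LYP-D3(BJ)/def2-SVP, comes to 12.0 kcal/mol at B3LYP-D3(BJ)/def2-SVP, 19.0 kcal/mol at M06-2X/def2-TZVP, 10.9 kcal/mol at PBE0-D3(BJ)/def2-SVP and 13.4 kcal/mol at PBE0-D3(BJ)/def2-TZVP.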